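Consider the addition of a methoxyamine to propene, `N[O:5][CH3:6].C[CH:1]=[CH2:4]>>C[CH:1]([CH2:4][O:5]N)[CH3:6]`, in which the methyl group and the oxygen of one reactant end up on neighbouring carbons of the other. Unless something else is named, an energy here is an electronic energy at B3LYP-D3/TZVP in the gas phase, and a barrier is counted from the separate reactants, each as the data set optimised it on its own. The RGD1 data set reports no path followed from this saddle point at a DFT level; it assigned the saddle point to this reaction with a trained classifier; the energies, at B3LYP-D3/TZVP, are the set's own, and the bond orders and charges are ours, at B3LYP-D3(BJ)/def2-SVP on the set's geometries. How high is the barrier in this convention, and where between the two sides does the transition state stand?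

The solution begins with the drawn structures. In `N[O:5][CH3:6]` the oxygen O5 carries an amino group on one side and the methyl carbon C6 on the other. In `C[CH:1]=[CH2:4]` the carbon C1 bears a methyl group and is doubly bonded to the methylene carbon C4. In the product `C[CH:1]([CH2:4][O:5]N)[CH3:6]` the methyl carbon C6 sits on C1, and O5, with its nitrogen retained, sits on C4. Reading the two sides against each other, C6-C1 forms, O5-C4 forms, and C6-O5 breaks, while C1-C4 drops to a single bond. The four reacting atoms C1, C4, O5 and C6 thus close a ring of four at the saddle point.

What does that ring look like? For the three bonds that form or break, the calculation gives C6-C1 at 2.34 Å and O5-C4 at 1.93 Å and C6-O5 at 2.09 Å at the transition state.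

How far has each bond changed in that one picture? A definition is needed here: the bond orders are of Wiberg's kind, in the IAO basis and the charges are IAO charges, at B3LYP-D3(BJ)/def2-SVP on the data set's geometries. For the two new bonds the calculation gives a bond order of 0.43 for C6-C1 at the transition state and a bond order of 0.43 for O5-C4, and O5-C4 and C6-C1 are about equally far along at the transition state. The bond that is given up shows a bond order of 0.43 for C6-O5 at the transition state, and the former double bond shows a bond order of 1.46 for C1-C4. Expressed as shares of each bond's change: C6-C1 stands at 42% of its change in bond order, O5-C4 stands at 44% of its change in bond order, and C6-O5 stands at 57% of its change in bond order.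

Where does this place the saddle point between reactants and product? The calculation finds that on average the three forming and breaking bonds stand at 48% of their change in bond order, and the transition state is central.

What does it cost to reach this four-membered arrangement? The calculation gives a 67.2 kcal/mol barrier in electronic energy at B3LYP-D3/TZVP in the gas phase (above the separate reactants, each as the data set optimised it on its own).

How do the two sides compare in energy? For the step as a whole the calculation gives a -24.8 kcal/mol reaction energy in electronic energy at B3LYP-D3/TZVP in the gas phase (between the molecules of the two sides, each as the data set optimised it on its own). For the back reaction it gives a reverse barrier of 92.0 kcal/mol in electronic energy at B3LYP-D3/TZVP in the gas phase (above the product as the data set optimised it on its own).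

Answer: a barrier of 67.2 kcal/mol in electronic energy at B3LYP-D3/TZVP in the gas phase (above the separate reactants, each as the data set optimised it on its own); a central transition state. A second calculation, at the more reliable ωB97M-V/def2-TZVP//B3LYP-D3(BJ)/def2-SVP and with each molecule at its lowest located minimum, gives this step a forward barrier of 78.9 kcal/mol.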